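Student: How close can someone come to the saddle point of this hydrogen shift from the drawn structures alone?

Let us begin with what the forecaster could see, and what not. It had the two structures, `CNC(=O)[C@H:8](C)/[CH:3]=[CH:2]\[CH:7]=[CH2:9]` and `CNC(=O)/[C:8](C)=[CH:3]/[CH:2]=[CH:7]\[CH3:9]`, the list of bonds that change, and the level and the medium of the calculation. It had no energy, no length and no bond order. From the drawing anyone can follow the step. H8 sits on C8, the carbon that also carries a methyl group and the amide group. H8-C8 breaks and H8-C9 forms at the methylene end of the diene. C8-C3 rises to a double bond and C3-C2 drops to a single bond. C2-C7 rises to a double bond and C7-C9 drops to a single bond.

Now the reasoning. The forecaster reasoned that the methyl and amide groups on C8 would weaken the bond to H8 somewhat, so that the hydrogen should leave more willingly. It thought that the new alkene next to the amide carbonyl would be better stabilised than the terminal alkene given up, so that the step should release energy. From this the forecaster inferred that the breaking bond would be stretched moderately, and that the forming bond would still be the longer of the two. On balance it expected a central transition state. For the barrier the forecaster argued that such shifts should be demanding, because six atoms would have to align and the hydrogen would have to cross a long gap. It expected the substituents to take something off that cost. It also thought that the way the amide is turned on this path would add a little to the cost.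

Then comes the calculation, geometry to begin with. The optimised saddle point has H8-C9 measuring 1.43 Å at the transition state. For this forming bond, the forecast of 1.47 Å for H8-C9 is 0.04 Å longer than the calculated value and counts as a hit. The bond that is being given up starts with H8-C8 measuring 1.10 Å at the reactant end of the path, and the saddle point shows H8-C8 measuring 1.43 Å at the transition state. The forecast of 1.38 Å for H8-C8 is 0.05 Å shorter than the calculated value and counts as a hit.

How far have the two bonds come by then? A convention is needed here: bond orders are Wiberg bond orders in the IAO basis and charges are IAO charges, at B3LYP-D3(BJ)/def2-SVP. By that count H8-C9 has covered 48% of the way to its product bond order at the transition state, and H8-C8 has covered 51% of the way to its product bond order. On the place of the saddle point along the path, the blind forecast that the transition state would be central holds: the transition state is central.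

What remains is the height of the climb. A word on the convention: energies are given in electronic energy at ωB97M-V/def2-TZVP//B3LYP-D3(BJ)/def2-SVP in the gas phase, unless something else is named, and a barrier is counted from the reactant at its lowest located minimum. The calculation finds a barrier of 38.6 kcal/mol in electronic energy above the reactant at its lowest located minimum at ωB97M-V/def2-TZVP//B3LYP-D3(BJ)/def2-SVP in the gas phase. Set against that number, the blind forecast of 33.0 kcal/mol for the barrier in electronic energy above the reactant at its lowest located minimum at ωB97M-V/def2-TZVP//B3LYP-D3(BJ)/def2-SVP in the gas phase lies 5.6 kcal/mol under the calculated value.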